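Two carbon-nitrogen double bonds closing onto a ring of four atoms: the forecaster thought at once that such a closure should be orbitally disfavoured. It reasoned that the polarised partners would help only in part, and that the barrier should therefore stay high. The forecaster argued further that the saturated four-membered ring would give little back, so it expected the transition state to stand high on the hill.

Let us put the structures on the board before we go on. The whole step is `[H]/[N:7]=[C:2](/C)N.[H]/[N:3]=[C:6](\C)O>>C[C:2]1(N)[NH:7][C:6](C)(O)[NH:3]1`. To name the players, partner A is `[H]/[N:3]=[C:6](\C)O`, which bears N3 and C6, and partner B is `[H]/[N:7]=[C:2](/C)N`, which bears C2 and N7. In partner A the carbon C6 carries a hydroxyl group and a methyl group. In partner B the carbon C2 carries an amino group and a methyl group. Two new bonds are needed: C6-N7 forms and N3-C2 forms, and the four labelled atoms end up as the ring of `CC1(N)NC(C)(O)N1`.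

Now the forecaster's view of the timing. The forecaster reasoned that the amino group on C2 would push electron density toward N7, and that N7 should be the better nucleophile of the two nitrogens. It thought the hydroxyl group would make C6 the more electrophilic carbon, while C2 was thought to be a poor electrophile. From this the forecaster expected N7 to attack C6 ahead of the other contact, and it pictured N3 and C2 as still far apart and held mostly by electrostatics. For the position of the saddle point the forecaster reasoned that one developed bond and one beginning bond would average out, so it guessed a central transition state.

We turn to what the calculation gives, geometry first. At the saddle point we find 1.54 Å for C6-N7 and 2.39 Å for N3-C2 at the transition state. For reference, the finished ring has a C6-N7 distance of 1.48 Å at the product end of the path and an N3-C2 distance of 1.49 Å. A word on definitions: by bond order is meant the Wiberg bond order in the IAO basis, by charge the IAO charge, at B3LYP-D3(BJ)/def2-SVP. With that in hand, the calculation gives C6-N7 with a bond order of 0.81 at the transition state and N3-C2 with a bond order of 0.14. In terms of progress, C6-N7 has made 86% of its change in bond order, and N3-C2 has made 15% of its change in bond order. As for the average, on average the two forming bonds stand at 50% of their change in bond order. The path itself is simple to describe: along the path the bonds change in one stage. On the flow of electrons between the molecules, partner B has given up 0.52 e of charge at the transition state. The vibration that carries the system over the top shows up as a single imaginary frequency of 250i cm-1.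

Now we need energies, and a convention for them: what follows is electronic energy at ωB97M-V/def2-TZVP on geometries from B3LYP-D3(BJ)/def2-SVP in the gas phase wherever nothing else is named, with each barrier counted from the separated molecules. The calculation gives a barrier of 40.2 kcal/mol in electronic energy above the separated molecules at ωB97M-V/def2-TZVP//B3LYP-D3(BJ)/def2-SVP in the gas phase. We can also ask where that cost sits in the two molecules, and here the 65.3 kcal/mol of electronic energy to distort partner A, the 8.1 kcal/mol of electronic energy to distort partner B and the electronic interaction energy of -33.8 kcal/mol between them add up to the barrier of 39.6 kcal/mol in electronic energy above the separated molecules at B3LYP-D3(BJ)/def2-SVP in the gas phase.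

That leaves the verdicts, item by item. On the height of the barrier: the blind forecast of 39.0 kcal/mol for the barrier in electronic energy above the separated molecules at ωB97M-V/def2-TZVP//B3LYP-D3(BJ)/def2-SVP in the gas phase came out 1.2 kcal/mol too low, which counts as a hit. On the C6-N7 distance: the blind forecast of 1.80 Å for C6-N7 at the transition state came out 0.26 Å too long. On the N3-C2 distance: the forecast of 2.30 Å for N3-C2 came out 0.09 Å too short, which counts as a hit. On the position along the path: the blind forecast that the transition state would be central holds: the transition state is central.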